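`C=[C:2](C/[CH:6]=[CH:7]/N)[NH:9]N`

Notes to self on this rearrangement. Bonds to track: C2-C6 forms, N9-C7 forms, N9-C2 breaks, and C7-C6 drops to a single bond. The labelled reaction is `C=[C:2](C/[CH:6]=[CH:7]/N)[NH:9]N>>C=[C:2]1C[CH:6]1[CH:7](N)[NH:9]N`.

Reading the reactant `C=[C:2](C/[CH:6]=[CH:7]/N)[NH:9]N`: C2 carries a terminal methylene group, the hydrazine nitrogen N9 and a methylene link that leads on to C6. C6 is double-bonded to C7, and C7 bears an amino group. In the product `C=[C:2]1C[CH:6]1[CH:7](N)[NH:9]N` the atoms C2, the linking methylene carbon and C6 make a three-membered carbon ring that keeps the exocyclic methylene group. N9, with its terminal amino group still attached, now stands on C7 beside the amino group that was already there. So the hydrazine unit moves from C2 to C7 while a carbon ring closes in the same step. At the saddle point the reacting atoms C2, C6, C7 and N9 form a ring of four atoms.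

The saddle point and the minima on both sides were optimised at B3LYP-D3(BJ)/def2-SVP in the gas phase. The other levels are single points on those structures. Open questions for these notes: how high is the barrier at the optimisation level, what does the dispersion term do to it, and what does each of the other levels do to it?

Convention before any energy appears: what follows is electronic energy at B3LYP-D3(BJ)/def2-SVP in the gas phase wherever nothing else is named, with each barrier counted from the minimum at the reactant end of the path.

Shifts before absolute values. Starting with the dispersion term, at B3LYP-D3(BJ)/def2-SVP, in electronic energy, the D3(BJ) dispersion term lowers the barrier, counted from the minimum at the reactant end of the path, by 1.7 kcal/mol. Moving on to the next level, set against B3LYP-D3(BJ)/def2-SVP, M06-2X/def2-TZVP//B3LYP-D3(BJ)/def2-SVP lowers the barrier, counted from the minimum at the reactant end of the path, by 1.9 kcal/mol, both in electronic energy in the gas phase. For the remaining one, set against B3LYP-D3(BJ)/def2-SVP, ωB97M-V/def2-TZVP//B3LYP-D3(BJ)/def2-SVP lowers the barrier, counted from the minimum at the reactant end of the path, by 2.6 kcal/mol, both in electronic energy in the gas phase.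

Now the barriers themselves, same order of levels. The optimisation level has a barrier in electronic energy above the minimum at the reactant end of the path at B3LYP-D3(BJ)/def2-SVP in the gas phase that comes to 77.9 kcal/mol. Leaving the dispersion term out, the computed value is a barrier in electronic energy above the minimum at the reactant end of the path at B3LYP/def2-SVP//B3LYP-D3(BJ)/def2-SVP in the gas phase that comes to 79.7 kcal/mol. The single point that comes next yields a barrier in electronic energy above the minimum at the reactant end of the path at M06-2X/def2-TZVP//B3LYP-D3(BJ)/def2-SVP in the gas phase that comes to 76.1 kcal/mol. The final single point returns a barrier in electronic energy above the minimum at the reactant end of the path at ωB97M-V/def2-TZVP//B3LYP-D3(BJ)/def2-SVP in the gas phase that comes to 75.4 kcal/mol.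

Reaction energies get their own paragraph. How does the product minimum stand against the reactant minimum? The optimisation level finds a reaction energy of 26.6 kcal/mol in electronic energy between the minima at the two ends of the path at B3LYP-D3(BJ)/def2-SVP in the gas phase. With the dispersion term left out there is a reaction energy of 27.9 kcal/mol in electronic energy between the minima at the two ends of the path at B3LYP/def2-SVP//B3LYP-D3(BJ)/def2-SVP in the gas phase. Next in line is a reaction energy of 23.1 kcal/mol in electronic energy between the minima at the two ends of the path at M06-2X/def2-TZVP//B3LYP-D3(BJ)/def2-SVP in the gas phase. The list closes with a reaction energy of 24.1 kcal/mol in electronic energy between the minima at the two ends of the path at ωB97M-V/def2-TZVP//B3LYP-D3(BJ)/def2-SVP in the gas phase.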